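Both members are drawn on one skeleton. In `C=C(N)[N:4](N)[CH:7](C)[NH2:3]` the carbon C7 carries a methyl group, the hydrogen H7, the amino nitrogen N3 and the nitrogen N4, and N4 in turn carries an amino group and the 1-aminovinyl group. In `[H]/N=C(\C)[N:4](N)[CH:7](C)[NH2:3]` the only change is that N4 carries the 1-iminoethyl group. The varied group is thus bonded to N4, an atom next to C7, the carbon at which two bonds are given up. In the step `C=C(N)[N:4](N)[CH:7](C)[NH2:3]>>C=C(N)/[N+:4](N)=[C-:7]/C.[NH3:3]` C7-N3 breaks, C7-H7 breaks and N3-H7 forms, the three reacting atoms making a three-membered ring at the transition state. Ammonia departs, and the fragment left is drawn with a positive formal charge on N4 and a negative one on C7.

From the structures, the forecaster reasoned that the transition state would already carry part of this charge separation. It reasoned that C7 would feel the same surroundings in both members, so the comparison should rest on N4. The forecaster argued that the vinyl carbon-carbon double bond would be enriched in electrons by its amino group and could spread the growing positive charge on N4. The forecaster thought that the iminoethyl carbon would pull electrons away from N4, and that the N4 lone pair would already be committed to the carbon-nitrogen double bond. The 1-aminovinyl member was therefore expected to have the clearly lower barrier.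

For the energies, the level is ωB97M-V/def2-TZVP//B3LYP-D3(BJ)/def2-SVP in the gas phase and the energies are given in electronic energy, unless something else is named; a barrier is counted from the minimum at the reactant end of the path. Going from one member to the other, the calculation gives that the barrier in electronic energy above the minimum at the reactant end of the path at ωB97M-V/def2-TZVP//B3LYP-D3(BJ)/def2-SVP in the gas phase of the 1-iminoethyl member and that of the 1-aminovinyl member lie 0.5 kcal/mol apart, which counts as about the same. On the two barriers: the blind forecast that the 1-aminovinyl member would have the lower barrier does not hold: the barrier in electronic energy above the minimum at the reactant end of the path at ωB97M-V/def2-TZVP//B3LYP-D3(BJ)/def2-SVP in the gas phase for the 1-aminovinyl member, 74.3 kcal/mol, and that for the 1-iminoethyl member, 73.8 kcal/mol, are about the same.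

The transition states can then be examined bond by bond, and by bond order is meant the Wiberg bond order in the IAO basis, at B3LYP-D3(BJ)/def2-SVP. The bond from C7 to the leaving nitrogen is the one to ask about at the outset. The calculation finds that at the transition state of the 1-aminovinyl member, C7-H7 is less advanced than C7-N3. For the hydrogen transfer itself, C7-H7 and N3-H7 are about equally far along at the transition state of the 1-aminovinyl member. Turning to the other group on N4, C7-N3 is further along than C7-H7 at the transition state of the 1-iminoethyl member. Here too the hydrogen was followed, and C7-H7 and N3-H7 are about equally far along at the transition state of the 1-iminoethyl member. Set side by side, the two members are about the same in the mean share of their change in bond order that the three forming and breaking bonds have made, the share of its change in bond order that N3-H7 has made, the share of its change in bond order that C7-H7 has made, the share of its change in bond order that C7-N3 has made and the synchronicity, all at the transition state. As to the place on the path, the transition state is early in both members. At the end of the step the calculation gives that the reaction energy in electronic energy between the minima at the two ends of the path at ωB97M-V/def2-TZVP//B3LYP-D3(BJ)/def2-SVP in the gas phase for the 1-aminovinyl member, 40.2 kcal/mol, is lower than that for the 1-iminoethyl member, 41.7 kcal/mol. With the energies taken at the level of the geometries, the calculation gives a 68.8 kcal/mol barrier in electronic energy above the minimum at the reactant end of the path at B3LYP-D3(BJ)/def2-SVP in the gas phase for the 1-aminovinyl member. Its counterpart is a 68.9 kcal/mol barrier in electronic energy above the minimum at the reactant end of the path at B3LYP-D3(BJ)/def2-SVP in the gas phase for the 1-iminoethyl member.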